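Two molecules and no catalyst on the board: that would be the forecaster's first thought, looking at `N#CC[N:9]=[N+:5]=[N-:1].O=[N+]([O-])c1cccc([C:7]#[CH:2])c1>>N#CC[n:9]1[n:5][n:1][c:7](-c2cccc([N+](=O)[O-])c2)[cH:2]1`.

As drawn, from left to right, this step is a 1,3-dipolar cycloaddition of an azide to an alkyne.

Partner A is `N#CC[N:9]=[N+:5]=[N-:1]`, which bears N1, N5 and N9, and partner B is `[CH:2]#[C:7]c1cccc([N+](=O)[O-])c1`, which bears C2 and C7.

The forecaster reasoned that the barrier would be set by the cost of distortion. It thought that the linear azide and the linear alkyne would both have to bend toward the ring.

Let us read the drawing slowly before we go on. N1 is the terminal nitrogen of the azide, N5 is the central one, and N9 is the nitrogen that carries the cyanomethyl group. A methylene carbon links N9 to the cyano group. On the other molecule, C2 is the alkyne carbon that bears hydrogen, and C7 is the alkyne carbon that bears the aryl ring. That ring carries a nitro group meta to the alkyne. The two bonds that form are N9-C2 and N1-C7. The product on the right of the board is a five-membered ring of three nitrogens and two carbons.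

Now we follow the forecaster through the substituents. It reasoned that the cyanomethyl group would withdraw electrons from the azide and would make N1 slightly less nucleophilic. It expected the nitro group to lower the orbitals of the alkyne and, mistakenly, to make C7 somewhat electrophilic, whereas an acceptor ring makes the far carbon, C2, the electrophilic one. The forecaster judged that these effects would partly compensate and that the barrier would shift only slightly.

Then come the two forming bonds. The forecaster mistook N1 for the more nucleophilic end of the azide, which is the substituted nitrogen N9, and C7 for the electrophilic end of the alkyne, which is C2. It concluded that N1-C7 should be somewhat more developed than N9-C2. The forecaster pictured both forming bonds as still long at the saddle point. The forecaster concluded that the distortion invested in bending both partners would make the transition state central.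

Now we turn to the calculation, and we fix our terms: unless something else is named, an energy here is an electronic energy at M06-2X/def2-TZVP on geometries from B3LYP-D3(BJ)/def2-SVP in the gas phase and a barrier is counted from the separated molecules.

Let us begin with the frontier orbitals of the separate molecules. Partner A carries the HOMO of partner A at -7.9 eV at B3LYP-D3(BJ)/def2-SVP and the LUMO of partner A at -1.6 eV at B3LYP-D3(BJ)/def2-SVP. Partner B carries the HOMO of partner B at -7.2 eV at B3LYP-D3(BJ)/def2-SVP and the LUMO of partner B at -2.7 eV at B3LYP-D3(BJ)/def2-SVP. Setting the two pairings side by side on the board, the gap from the HOMO of partner B to the LUMO of partner A at B3LYP-D3(BJ)/def2-SVP, 5.6 eV, is larger than the gap from the HOMO of partner A to the LUMO of partner B at B3LYP-D3(BJ)/def2-SVP, 5.2 eV.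

What does the path look like between the two ends of the board? The path runs in one stage.

How high is the saddle point? One set of structures, the saddle point and the minima on both sides as optimised at B3LYP-D3(BJ)/def2-SVP, gives a barrier in electronic energy above the separated molecules in the gas phase of 13.8 kcal/mol at B3LYP-D3(BJ)/def2-SVP, 13.7 kcal/mol at PBE0-D3(BJ)/def2-SVP, 19.3 kcal/mol at ωB97M-V/def2-TZVP, 17.8 kcal/mol at ωB97X-D/def2-SVP and 22.0 kcal/mol at M06-2X/def2-TZVP. The blind forecast of 23.5 kcal/mol for the barrier in electronic energy above the separated molecules at M06-2X/def2-TZVP//B3LYP-D3(BJ)/def2-SVP in the gas phase turned out 1.5 kcal/mol too high, which counts as a hit.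

For the step as a whole, from one side of the arrow to the other, the calculation has a reaction energy of -71.6 kcal/mol at M06-2X/def2-TZVP//B3LYP-D3(BJ)/def2-SVP in the gas phase, in electronic energy, between the separate, relaxed molecules of the two sides.

Back to the saddle point, and to the two forming bonds one at a time. The optimised structure has an N9-C2 distance of 2.16 Å at the transition state. The forecast of 2.26 Å for N9-C2 turned out 0.10 Å too long, which counts as a hit.

The second forming bond comes in with an N1-C7 distance of 2.26 Å. The forecast of 2.15 Å for N1-C7 turned out 0.11 Å too short, which counts as a hit. Still, the guess that N1-C7 would be the more developed bond does not hold: it is the longer of the two.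

For scale, we write the finished ring beside them, which has an N9-C2 distance of 1.36 Å at the product end of the path and an N1-C7 distance of 1.37 Å.

What, then, is the character of the saddle point? Charges are IAO charges and bond orders are Wiberg bond orders in the IAO basis, at B3LYP-D3(BJ)/def2-SVP. In these terms the new contacts show N9-C2 with a bond order of 0.29 at the transition state and N1-C7 with a bond order of 0.26. Inside the two partners we find N5-N1 with a bond order of 2.17 and C2-C7 with a bond order of 2.50. N9-C2 stands at 23% of its change in bond order, and N1-C7 stands at 20% of its change in bond order. The two forming bonds have made 21% of their change in bond order on average. The structure has a synchronicity of 0.94 at the transition state, and N9-C2 and N1-C7 are about equally far along at the transition state. The blind forecast that the transition state would be central does not hold: this is an early transition state.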